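`O=C(C(F)(F)F)/[CH:7]=[S+:2]/[O-:3].COC(=O)CC[C:1]#[CH:4]`

The bonds that have to be made are C7-C1 and O3-C4, in the reaction `O=C(C(F)(F)F)/[CH:7]=[S+:2]/[O-:3].COC(=O)CC[C:1]#[CH:4]>>COC(=O)CC[C:1]1=[CH:4][O:3][S:2][C@H:7]1C(=O)C(F)(F)F`. C7-S2 drops to a single bond and C1-C4 drops to a double bond, and no drawn bond breaks. S2 stays joined to both C7 and O3. On the left stands the sulfine, in which C7 bears one hydrogen and a carbonyl group that carries a trifluoromethyl group. S2 lies between C7 and O3, with a formal positive charge on S2 and a formal negative charge on O3. The chain of three atoms C7, S2 and O3 therefore has C7 and O3 as its two ends, and these are the atoms that take up the new bonds. The alkyne offers C1 and C4, joined by a triple bond. C4 is the terminal carbon and bears one hydrogen, while C1 bears two methylene groups and then the methyl ester group. C7 is joined to C1 and O3 to C4, so a ring closes. The drawn product holds a ring of five atoms, C1, C4, O3, S2 and C7, with a double bond between C1 and C4 and the carbonyl group still on C7.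

As drawn, from left to right, this step is a 1,3-dipolar cycloaddition of a sulfine (a thiocarbonyl oxide) to an alkyne. This sulfine has two forms, and this step starts from the one with the larger group on carbon across from the oxygen; its barrier and reaction energy count from that form alone.

Two conventions come with the numbers. The setting, unless another is named: electronic energy, B3LYP-D3(BJ)/def2-SVP, the gas phase, with a barrier measured from the complex of the two partners. Bond orders are Wiberg bond orders in the IAO basis.

Along the path, the atoms to look at are C7 with C1 and O3 with C4. 26% into the stretch of the path in which the bonds change, the electronic energy at B3LYP-D3(BJ)/def2-SVP in the gas phase stands at 18.5 kcal/mol above the complex of the two partners; C7-C1 is 2.48 Å long (bond order 0.16), O3-C4 is 2.15 Å long (0.21). Where along the path does the transition state lie? The transition state comes at 40% of the stretch of the path in which the bonds change. How high does it stand above the complex? The climb comes out as a barrier of 21.3 kcal/mol at B3LYP-D3(BJ)/def2-SVP in the gas phase, in electronic energy, above the complex of the two partners. Beside it stands a barrier of 30.9 kcal/mol at ωB97M-V/def2-TZVP//B3LYP-D3(BJ)/def2-SVP in the gas phase, in electronic energy, above the complex of the two partners. Is the transition state early, central or late, judged by the forming bonds C7-C1 and O3-C4? At the transition state the two forming bonds stand, on average, at 33% of their change in bond order; under 40% counts as early and over 60% as late, so it is early; the per cent of the stretch measures something else, the place on the way. Along the path the bonds change in one stage.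

The view then returns to C7 with C1 and O3 with C4, the atom pairs of the new ring. 77% into the stretch of the path in which the bonds change, the electronic energy at B3LYP-D3(BJ)/def2-SVP in the gas phase stands at 10.2 kcal/mol below the complex of the two partners; C7-C1 is 1.94 Å long (bond order 0.77), O3-C4 is 1.53 Å long (0.93). From the point at 77% of that stretch the energy has 40.0 kcal/mol yet to fall to the minimum at the product end of the path. The calculation gives a -50.2 kcal/mol reaction energy at B3LYP-D3(BJ)/def2-SVP in the gas phase, in electronic energy, between the minima at the two ends of the path. Oxidised sulfur needs a larger basis than def2-SVP. With the geometries unchanged, a better level, ωB97M-V/def2-TZVP, gives this step a reaction energy of -41.9 kcal/mol.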